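The forecaster's first thought on seeing `O=[CH:4][CH2:6][CH3:1]` beside `[CH4:1]` and `O=[C:4]=[CH2:6]` was that two hydrogens would have to change partners while a carbon-carbon single bond is given up. The forecaster pictured a compact arrangement, with H6 expected to bridge C1 and C6 and H4 expected to bridge C4 and C6. The forecaster reasoned that nothing in the molecule would assist such a change. In the forecaster's view the carbonyl oxygen would be a spectator, and no lone pair or pi system would be placed to support the migrating hydrogens. The forecaster mistakenly judged the aldehydic bond to hydrogen to be strong, though that is one of the weaker carbon-hydrogen bonds, and it reasoned that the cumulated double bond of the product would demand a geometry unlike that of the tetrahedral C6. The forecaster expected the barrier to exceed that of simple four-centre eliminations.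

On the geometry, the forecaster thought that the cleavage of the carbon-carbon bond would lean toward the product side, while the hydrogen transfers were expected to be only partly advanced. The forecaster expected the forming C1-H6 contact to be stretched, with H6 strongly bound to C6. The forecaster guessed that C6-H4 would be the shorter of the two forming contacts, because it thought a shift between neighbouring carbons would let the hydrogen sit close to both. Weighing these considerations against one another, the forecaster concluded that the transition state would be central.

What can be read off the drawn structures is as follows. In the reactant C6 carries the methyl carbon C1, the hydrogen H6 and the formyl carbon C4, which bears H4. In the products the former H6 sits on C1, and the former H4 sits on C6. C1-H6 forms and C6-H4 forms. C6-H6 breaks, C4-H4 breaks and C1-C6 breaks. The drawn C6-C4 bond rises to a double bond.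

The energies at ωB97X-D3/def2-TZVP are enthalpies in the gas phase, each side as the set optimised it, the molecules of a side together as one complex: the energies and the saddle point come from the data set of Grambow, Pattanaik and Green, which checked that the motion of the imaginary mode fits the bonds that change and reports no path followed down from the saddle point. Ours, at B3LYP-D3(BJ)/def2-SVP on the set's geometries, are the bond orders (Wiberg, IAO basis), the IAO charges and any energy named at that level.

The bond between the two carbons is taken up at the outset of the comparison. The optimised reactant has a C1-C6 distance of 1.52 Å in the reactant, and the saddle point has a C1-C6 distance of 2.45 Å at the transition state. For the hydrogen that goes to the methyl carbon, the reactant shows a C6-H6 distance of 1.10 Å in the reactant, against a C6-H6 distance of 1.58 Å at the transition state. The new contact of that hydrogen appears as a C1-H6 distance of 1.13 Å, to be set beside a C1-H6 distance of 1.09 Å in the products' complex. On this length, the blind forecast of 1.45 Å for C1-H6 at the transition state is 0.32 Å longer than the calculated value.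

The aldehydic hydrogen is the second matter. Its bond to the formyl carbon is found as a C4-H4 distance of 1.11 Å in the reactant and as a C4-H4 distance of 1.15 Å at the transition state. Toward its new partner the computed geometry has a C6-H4 distance of 1.84 Å, and the product side has a C6-H4 distance of 1.08 Å in the products' complex. The blind forecast of 1.35 Å for C6-H4 at the transition state is 0.49 Å shorter than the calculated value. The guess that C6-H4 would be the shorter of the two forming contacts does not hold.

The bond orders describe the same picture in another measure. For the methyl side, C1-C6 stands at 80% of its change in bond order, C6-H6 stands at 78% of its change in bond order, and C1-H6 stands at 77% of its change in bond order. H6 is thus less strongly bound to C6 at the transition state than the forecaster expected. For the shift of H4, C4-H4 stands at 19% of its change in bond order, and C6-H4 stands at 14% of its change in bond order. The backbone bond appears as C6-C4 with a bond order of 1.41. The two groups of bonds can be compared directly: C1-C6 is further along than C4-H4 at the transition state, and at the transition state, C1-H6 is further along than C6-H4. The spread among them is expressed by a synchronicity of 0.65 at the transition state. Over all five, on average the several forming and breaking bonds stand at 54% of their change in bond order at the transition state. As to the overall position, the blind forecast that the transition state would be central holds: this is a central transition state.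

The charges on the methyl carbon are -0.39 e on C1 in the reactant and -0.50 e on C1 at the transition state. The vibrational analysis of the saddle point yields a single imaginary frequency of 488i cm-1.

The energies remain. Between the two sides the data set has a 15.6 kcal/mol reaction energy. The way back has a reverse barrier of 73.3 kcal/mol above the products' complex. In the forward direction the calculation finds a barrier of 88.8 kcal/mol above the reactant. Concerning that height, the blind forecast of 85.0 kcal/mol for the barrier lies 3.8 kcal/mol under the calculated value.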